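Question: for the step `COC[N:9]=[N+:8]=[N-:4].COC(=O)C[C:3]#[CH:7]>>COC[n:9]1[n:8][n:4][c:3](CC(=O)OC)[cH:7]1`, what number is "the barrier", and how far does it depend on the level of theory?

Two bonds have to be made, N9-C7 and N4-C3, and no bond has to be broken outright. N9 carries the methoxymethyl group, C7 carries the hydrogen of the alkyne end, and C3 carries the side chain with the ester group. Joining N9 to C7 and N4 to C3 closes a five-membered ring, with C7 between N9 and C3. N9-N8 and N8-N4 are drawn as multiple bonds in the azide chain and as ring bonds on the right; C7-C3 is drawn triple on the left and as a ring bond on the right.

The step drawn here, read from left to right, is a 1,3-dipolar cycloaddition of an azide to an alkyne.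

Two questions are open. How high is the saddle point on the way from the two separated molecules to this ring? And does that height stay the same when the structures stay untouched and only the energy is evaluated anew?

For what comes next, read every energy as electronic energy at ωB97M-V/def2-TZVP on geometries from B3LYP-D3(BJ)/def2-SVP in the gas phase unless the sentence names something else, and every barrier as measured from the separated molecules. On that convention the step has an 18.0 kcal/mol barrier at ωB97M-V/def2-TZVP//B3LYP-D3(BJ)/def2-SVP in the gas phase, in electronic energy, above the separated molecules.

That is one height for one saddle point. Now the geometries stay fixed and the method of evaluating the energy changes. Side by side, with the saddle point and the minima on both sides kept as optimised at B3LYP-D3(BJ)/def2-SVP, the barrier in electronic energy above the separated molecules in the gas phase comes to 11.8 kcal/mol at B3LYP-D3(BJ)/def2-SVP, 16.6 kcal/mol at B3LYP-D3(BJ)/def2-TZVP, 15.8 kcal/mol at PBE0-D3(BJ)/def2-TZVP and 18.0 kcal/mol at ωB97M-V/def2-TZVP. Set against the level that supplied the geometries, going from B3LYP-D3(BJ)/def2-SVP to B3LYP-D3(BJ)/def2-TZVP//B3LYP-D3(BJ)/def2-SVP, in electronic energy in the gas phase, raises the barrier, counted from the separated molecules, by 4.8 kcal/mol. In the same way, going from B3LYP-D3(BJ)/def2-SVP to PBE0-D3(BJ)/def2-TZVP//B3LYP-D3(BJ)/def2-SVP, in electronic energy in the gas phase, raises the barrier, counted from the separated molecules, by 4.0 kcal/mol.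

What remains is the other end of the path, the ring `COCn1cc(CC(=O)OC)nn1`. The step ends with a -68.1 kcal/mol reaction energy at B3LYP-D3(BJ)/def2-SVP in the gas phase, in electronic energy, between the minima at the two ends of the path. The same step comes to a -70.0 kcal/mol reaction energy at ωB97M-V/def2-TZVP//B3LYP-D3(BJ)/def2-SVP in the gas phase, in electronic energy, between the minima at the two ends of the path.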